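`C1COC([C:8](C2OCCO2)=[CH:5][CH2:3][N:1]=[N+:6]=[N-:4])O1>>C1COC([C:8](C2OCCO2)([N:4]=[N+:6]=[N-:1])[CH:5]=[CH2:3])O1`

`CC[C:8](CC)=[CH:5][CH2:3][N:1]=[N+:6]=[N-:4]>>CC[C:8](CC)([CH:5]=[CH2:3])[N:4]=[N+:6]=[N-:1]`

As drawn, from left to right, either reaction is a [3,3]-sigmatropic shift of an allylic azide (Winstein rearrangement).

One thing separates these two structures: the group on C8. In the 1,3-dioxolan-2-yl member, C8 carries two 1,3-dioxolan-2-yl groups, each a saturated five-membered ring of two oxygens and three carbons, joined to C8 through the ring carbon that lies between the two oxygens. In the ethyl member, C8 carries two ethyl groups in their place. The rest of the starting molecule is the same in both: an allylic azide in which C8 is double-bonded to C5, C5 holds one hydrogen and is joined to the methylene carbon C3, and C3 carries the azide chain through N1, with N6 in the middle of that chain and N4 at its free end.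

The bond changes are also the same in both members. The N4-C8 bond forms and the N1-C3 bond breaks. C5-C8 drops to a single bond, and C3-C5 rises to a double bond. The changed groups therefore sit directly on C8, an atom that gains a bond, and none of their own bonds is made or broken. In each product, C8 holds its two original groups, the azide chain through N4, and a vinyl group made up of C5 and C3. N1 is now the free end of the azide chain, and N6 remains in the middle.

A barrier means, for both members, the height above the reactant at its lowest located minimum; no lower barrier is named where the two lie within 1.0 kcal/mol; both kinds of energy are computed on one set of geometries, optimised at B3LYP-D3(BJ)/def2-SVP, with the harmonic frequencies from there; the numbers compared are barriers at B3LYP-D3(BJ)/def2-SVP in the gas phase; for the free energies every molecule counts as an ideal gas at 1 atm and 298.15 K.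

The 1,3-dioxolan-2-yl member's barrier stands at 24.6 kcal/mol and the ethyl member's at 23.0 kcal/mol in electronic energy: the two lie 1.6 kcal/mol apart, and the ethyl member has the lower barrier.

In free energy, the 1,3-dioxolan-2-yl member has a barrier of 24.7 kcal/mol and the ethyl member one of 23.8 kcal/mol: 0.9 kcal/mol apart, and so too close to call.

Between electronic energy and free energy the two barriers move by +0.1 kcal/mol (the 1,3-dioxolan-2-yl member) and +0.8 kcal/mol (the ethyl member); taken as the ethyl member's barrier less the 1,3-dioxolan-2-yl member's, the gap is -1.6 kcal/mol in electronic energy and -0.9 kcal/mol in free energy, a move of 0.7 kcal/mol.

Among 107 counted pairs that 83 reactions of the class form, a single barrier moves by a median of 0.1 kcal/mol, the gap of a pair by a median of 0.3 kcal/mol, signs left aside; eight of ten gaps stay within 0.6 kcal/mol; where the gap is called in electronic energy, in 93 pairs, the order holds in free energy in 88, turns in none and is too close to call in 5; this pair is among those counted.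

When a further pair of the class is taken up, the gap in free energy is estimated as the gap in electronic energy, plus or minus 0.6 kcal/mol in eight cases of ten; a barrier's own median move, 0.1 kcal/mol, does not exceed a gap's 0.3 kcal/mol; these numbers leave aside how near the harmonic treatment comes to the truth.

The gap of this pair moves by 0.7 kcal/mol, which lies beyond the 0.6 kcal/mol that covers eight cases of ten; the order of the two is called in electronic energy and too close to call in free energy.

How often such an estimate holds was counted on some computed cases of the class; for further cases it may hold less often.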